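Which bonds have to be made and broken when `C[C:1]1=[C:7](Cl)[C:8](=O)[C:4](=[O:2])[N:9]1C>>C/[C:1]([C:7](Cl)=[C:8]=O)=[N:9]\C.[C-:4]#[O+:2]` is read from left to right?

The step drawn here, read from left to right, is a loss of carbon monoxide from a pyrrole-2,3-dione to an imidoylketene.

Two bonds have to break, N9-C4 and C4-C8, and no new bond forms between atoms that were apart in the reactant. Both of these bonds belong to C4, so that is the atom to look at. The reactant is a five-membered ring made of N9, C1, C7, C8 and C4. C4 stands between N9 and C8 and bears O2 through a double bond. C8, its ring neighbour, bears an unlabelled oxygen atom, also through a double bond. N9 carries a methyl group and is joined by single bonds to C4 and C1. C1 carries the second methyl group and is drawn with a double bond to C7, and C7 carries the chlorine atom.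

Four further bonds change their order. C4-O2 is drawn double in the reactant and triple in the second product, carbon monoxide, which holds C4 with a formal negative charge and O2 with a formal positive charge. The ring is gone, and the other four ring atoms form an open chain. N9-C1 rises to a double bond, C7-C1 drops to a single bond, and C8-C7 rises to a double bond. What is new in the imidoylketene is this: N9 now has two neighbours, its methyl group and C1, and C8 bears two double bonds, one to C7 and one to its oxygen atom.

Both barriers count from the reactant at its lowest located minimum, at B3LYP-D3(BJ)/def2-SVP, with geometries and harmonic frequencies of that level, as an ideal gas at 298.15 K and 1 atm; in this class one molecule passes through the saddle point.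

A Gibbs free energy of activation adds to the electronic barrier the changes in zero-point energy, thermal enthalpy and, times minus the temperature, entropy.

A correction of -5.4 kcal/mol leads from 51.1 kcal/mol in electronic energy to 45.7 kcal/mol in free energy.

By itself the entropy term is -2.7 kcal/mol: on one molecule's way to the saddle point, translation and nearly all rotation stay as they were.

Four in five of 176 counted reactions of the class show a correction from -5.5 kcal/mol to -4.2 kcal/mol, median -4.8 kcal/mol; here it lies inside that range.

What to try on a further reaction of the class: take off 4.8 kcal/mol, allow a margin of 0.7 kcal/mol; at least four cases in five stayed inside that.

Here: 51.1 kcal/mol less 4.8 kcal/mol leaves 46.3 kcal/mol, against 45.7 kcal/mol computed: 0.6 kcal/mol apart, inside the margin.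

How often such an estimate holds was counted on some computed cases of the class; for further cases it may hold less often.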